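The bonds to break in `Clc1ccc2[c:7]([C:5](=[O:1])[O-:6])[n:4][o:2][c:3]2c1>>[O:1]=[C:5]=[O:6].Clc1ccc([C:7]#[N:4])[c:3]([O-:2])c1` are C5-C7 and N4-O2. No new bond joins two atoms that start apart. Reading the drawing: C5 carries O1 and O6 and is attached to C7. N4 is bonded to C7 and O2, and O2 is bonded to C3. The reactant has a five-membered ring fused to the chlorinated benzene ring. On the right, C5 leaves with O1 and O6 as carbon dioxide, C7 and N4 make up the cyano group, and O2 stays on C3 as an anionic oxygen. The formal negative charge sits on O6 on the left and on O2 on the right.

The step drawn here, read from left to right, is a Kemp decarboxylation, in which a 1,2-benzisoxazole-3-carboxylate loses carbon dioxide in one step as the N-O bond breaks.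

Questions for later me: how high is this saddle point above the reactant, which of the numbers quoted for it is which, and where does the count start?

Convention for these notes: energies are given in electronic energy at ωB97M-V/def2-TZVP//B3LYP-D3(BJ)/ma-def2-SVP (with p functions on hydrogen) in a conductor-like polarizable continuum model of acetonitrile, unless something else is named, and a barrier is counted from the reactant at its lowest located minimum; the geometries were optimised in that medium too.

Start of the ladder: the calculation has a 27.1 kcal/mol barrier in electronic energy above the reactant at its lowest located minimum at ωB97M-V/def2-TZVP//B3LYP-D3(BJ)/ma-def2-SVP (with p functions on hydrogen) in a conductor-like polarizable continuum model of acetonitrile. The next rung is a 24.2 kcal/mol barrier in electronic energy with zero-point energy above the reactant at its lowest located minimum at ωB97M-V/def2-TZVP//B3LYP-D3(BJ)/ma-def2-SVP (with p functions on hydrogen) in a conductor-like polarizable continuum model of acetonitrile. Then comes a 24.7 kcal/mol barrier in enthalpy above the reactant at its lowest located minimum at ωB97M-V/def2-TZVP//B3LYP-D3(BJ)/ma-def2-SVP (with p functions on hydrogen) in a conductor-like polarizable continuum model of acetonitrile.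

The free energy of activation is the difference in free energy between the saddle point and the reactant. The harmonic version gives a 23.7 kcal/mol barrier in free energy (harmonic, 1 atm) above the reactant at its lowest located minimum at ωB97M-V/def2-TZVP//B3LYP-D3(BJ)/ma-def2-SVP (with p functions on hydrogen) in a conductor-like polarizable continuum model of acetonitrile. Swapping the treatment of the low modes brings a 23.7 kcal/mol barrier in free energy (low modes after Grimme, 1 atm) above the reactant at its lowest located minimum at ωB97M-V/def2-TZVP//B3LYP-D3(BJ)/ma-def2-SVP (with p functions on hydrogen) in a conductor-like polarizable continuum model of acetonitrile. The standard state is the remaining thing to change, and the ladder ends on a 23.7 kcal/mol barrier in free energy (low modes after Grimme, 1 M) above the reactant at its lowest located minimum at ωB97M-V/def2-TZVP//B3LYP-D3(BJ)/ma-def2-SVP (with p functions on hydrogen) in a conductor-like polarizable continuum model of acetonitrile.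

Now the zero. This step starts from one species alone, `O=C([O-])c1noc2cc(Cl)ccc12`. Back to electronic energy, with the end of the path as a starting point of its own. The step has a 27.1 kcal/mol barrier in electronic energy above the minimum at the reactant end of the path at ωB97M-V/def2-TZVP//B3LYP-D3(BJ)/ma-def2-SVP (with p functions on hydrogen) in a conductor-like polarizable continuum model of acetonitrile.

Where does the step lead? The right side holds `O=C=O` and the anion `N#Cc1ccc(Cl)cc1[O-]`.

The path has a -26.8 kcal/mol reaction energy in electronic energy between the minima at the two ends of the path at B3LYP-D3(BJ)/ma-def2-SVP (with p functions on hydrogen) in a conductor-like polarizable continuum model of acetonitrile.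

The step shows a -27.8 kcal/mol reaction energy in electronic energy between the minima at the two ends of the path at ωB97M-V/def2-TZVP//B3LYP-D3(BJ)/ma-def2-SVP (with p functions on hydrogen) in a conductor-like polarizable continuum model of acetonitrile.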